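`CCC(=O)[N-:1][N+:4](C)=[CH2:2].C[C:9]#[C:6]C=O`

Two bonds have to form here, C2-C9 and N1-C6, and the reaction as drawn is `CCC(=O)[N-:1][N+:4](C)=[CH2:2].C[C:9]#[C:6]C=O>>CCC(=O)[N:1]1[N:4](C)[CH2:2][C:9](C)=[C:6]1C=O`. The step drawn here, read from left to right, is a 1,3-dipolar cycloaddition of an azomethine imine to an alkyne.

On the left, N1 bears the negative charge and is joined to the carbonyl carbon of a propanoyl group and to N4. N4 bears the positive charge, carries a methyl group and is double-bonded to the methylene carbon C2. The other partner is an alkyne: its triple bond joins C9, which carries a methyl group, to C6, which carries a formyl group. C2-N4 drops to a single bond, and C9-C6 goes from a triple to a double bond. The product holds a five-membered ring. Its members are N1, N4, C2, C9 and C6. In the ring, C6 with its formyl group stands next to N1, and C9 with its methyl group stands next to C2. Both nitrogens are neutral as drawn there, the propanoyl group stays on N1 and the methyl group stays on N4. Two things are open: the place of the transition state on the path, and the order in which the two new bonds change.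

In what follows, here the level is B3LYP-D3(BJ)/def2-SVP in the gas phase, energies are told in electronic energy and a barrier is measured from the complex of the two partners, save where something else is named. Bond orders are Wiberg bond orders in the IAO basis. Look at the atom pairs C2 and C9, N1 and C6. 1% of the way along the stretch of the path in which the bonds change, the electronic energy at B3LYP-D3(BJ)/def2-SVP in the gas phase lies 4.6 kcal/mol above the complex of the two partners; C2-C9 measures 2.59 Å (bond order 0.08), N1-C6 measures 2.70 Å (0.04).

Where does the transition state lie? The transition state is reached at 25% of the stretch of the path in which the bonds change. How high is it? The calculation gives a 9.7 kcal/mol barrier above the complex of the two partners, in electronic energy at B3LYP-D3(BJ)/def2-SVP in the gas phase. Beside it stands a 14.0 kcal/mol barrier above the complex of the two partners, in electronic energy at ωB97M-V/def2-TZVP//B3LYP-D3(BJ)/def2-SVP in the gas phase. How far have the bond changes come at that point? Judged by how far the bond changes have come at the transition state, 26% on average (under 40% early, over 60% late), the transition state is early; the per cent of the stretch says where it lies on the way, which is another measure.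

Do C2-C9 and N1-C6 change together, or one after the other? Along the path C2-C9 changes before N1-C6. How do the two stand at the transition state? At the transition state, C2-C9 is further along than N1-C6. And where along the stretch does each bond reach the middle of its change? C2-C9 has made half of its change by 30% of the stretch of the path in which the bonds change, and N1-C6 has made half of its change by 70% of that stretch. The path runs in one stage.

Return now to the atoms of C2-C9 and N1-C6. 76% of the way along the stretch of the path in which the bonds change, the electronic energy at B3LYP-D3(BJ)/def2-SVP in the gas phase lies 10.3 kcal/mol below the complex of the two partners; C2-C9 measures 1.56 Å (bond order 0.91), N1-C6 measures 1.95 Å (0.62). The path goes on beyond the point at 76% of that stretch: the energy there is still 44.7 kcal/mol above the minimum at the product end of the path. For the whole step, the calculation gives a -55.0 kcal/mol reaction energy between the minima at the two ends of the path, in electronic energy at B3LYP-D3(BJ)/def2-SVP in the gas phase.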